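`CC(=O)[CH:2]=[N+:7]=[N-:3].c1coc([C:6]#[CH:5])n1>>CC(=O)[C@@H:2]1[N:7]=[N:3][C:6](c2ncco2)=[CH:5]1`

`C[CH:2]=[N+:7]=[N-:3].c1coc([C:6]#[CH:5])n1>>C[C@H:2]1[N:7]=[N:3][C:6](c2ncco2)=[CH:5]1`

Read from left to right, both reactions drawn here are of one class: each is a 1,3-dipolar cycloaddition of a diazo compound to an alkyne.

One group on C2 is all that separates these two: the acetyl member has an acetyl group there, the methyl member a methyl group. Each member's diazo compound has the chain C2, N7, N3, with a formal plus on N7 and a formal minus on N3, and C2 also carries one hydrogen. The partner in both members is the same terminal alkyne: C5 carries a hydrogen, and C6 carries an oxazole ring, joined through the ring carbon between oxygen and nitrogen. Two bonds form, C2-C5 and N3-C6. No bond breaks as drawn. C2-N7 drops to a single bond, and C5-C6 drops from a triple to a double bond. The changed group stands directly on C2, an atom that gains a bond; the acetyl group is joined there through its carbonyl carbon. Each product is a ring of five atoms, C2, N7, N3, C6, C5, with N7 and N3 joined by a double bond. C2 is now a saturated ring carbon holding its hydrogen and the changed group, and C6 keeps the oxazole ring.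

For either member a barrier is the height above the separated molecules; at 1.0 kcal/mol or less a gap counts as too close to call; both kinds of energy rest on the geometries computed at B3LYP-D3(BJ)/def2-SVP, and the harmonic frequencies are computed there too; the level B3LYP-D3(BJ)/def2-SVP and the gas phase apply to every barrier here; 298.15 K and 1 atm, ideal gas, are the conditions of the free energies; at the saddle point the two molecules move as one: of two molecules' translation and rotation only one molecule's is left, and the free energy counts that loss where the electronic energy does not.

In electronic energy the calculation gives 13.2 kcal/mol for the acetyl member and 8.3 kcal/mol for the methyl member; the methyl member's is the lower by 4.9 kcal/mol.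

In free energy the barrier is 24.8 kcal/mol for the acetyl member and 21.2 kcal/mol for the methyl member: the methyl member has the lower barrier, by 3.6 kcal/mol.

With the change of the kind of energy the acetyl member's barrier moves by +11.6 kcal/mol and the methyl member's by +12.9 kcal/mol; with its sign, as the methyl member's barrier less the acetyl member's, the gap reads -4.9 kcal/mol and then -3.6 kcal/mol: a move of 1.3 kcal/mol.

For the 407 pairs counted in this class, which 380 reactions make up, 12.9 kcal/mol is the median size of a barrier's move and 0.6 kcal/mol that of a gap's; eight of ten gaps move by 1.1 kcal/mol or less; counted over the 282 pairs whose gap is called in electronic energy: the same order in free energy in 237, the other order in 1, too close to call in 44; this pair is among those counted.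

Where a further pair of the class comes in, what the gap is in electronic energy serves as the estimate in free energy, and eight of ten stay within 1.1 kcal/mol of that; the barriers themselves move at least twice as far: 12.9 kcal/mol in the median against 0.6 kcal/mol; the 1.1 kcal/mol comes from the spread of the gaps' moves and says nothing of the error of the harmonic treatment.

Worked on this pair: a move of 1.3 kcal/mol, beyond the allowance of 1.1 kcal/mol; the pair's order holds: the methyl member has the lower barrier in electronic energy and in free energy.

How often such an estimate holds was counted on some computed cases of the class; for further cases it may hold less often.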